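Start with what is drawn. Partner A is `N#C[c:9]1[cH:4][cH:1]o[cH:6]1`, which bears C1, C4, C6 and C9, and partner B is `C/[CH:3]=[CH:7]/[N+](=O)[O-]`, which bears C3 and C7. The first molecule is a five-membered ring holding one oxygen. C1 and C6 are the two ring carbons joined to that oxygen, C9 carries a cyano group and sits next to C6, and C4 lies between C1 and C9. In the second molecule C3 carries a methyl group and C7 carries the nitro group. Two new bonds have to be made: C1-C7 forms and C6-C3 forms. In the drawn product C4-C9 rises to a double bond, while C1-C4, C9-C6 and C7-C3 each drop to a single bond. The reacting atoms close a ring of six atoms at the saddle point, in the exo arrangement.

What would one say before seeing any number? The forecaster reasoned that the pull of the nitro group would be felt at the alkene carbon one position away from it, the one with the methyl group. It thought that the ring carbons next to oxygen would stay the electron-giving ends despite the cyano group. The forecaster concluded that the bond from the methyl-bearing carbon to the ring would be made at closer range, and that the other new bond would trail at a greater distance. The forecaster thought that the methyl group would stretch the closer contact somewhat. For the barrier, the forecaster argued that the ring would give up its special stability, that the cyano group would make it a sluggish partner, and that bringing two molecules into one would cost entropy.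

Now the optimised saddle point. In it, C1-C7 at the transition state, 2.31 Å, is longer than C6-C3, 1.95 Å. On the nitro side, the blind forecast of 2.55 Å for C1-C7 at the transition state was 0.24 Å too long. For the methyl side, the forecast of 2.15 Å for C6-C3 was 0.20 Å too long. To follow the bonds themselves a convention is needed: bond orders are Wiberg bond orders in the IAO basis and charges are IAO charges, at B3LYP-D3(BJ)/def2-SVP. By that count, C6-C3 has made 56% of its change in bond order at the transition state, whereas C1-C7 has made 33% of its change in bond order. Along the path C6-C3 changes before C1-C7. The blind forecast that C6-C3 would be further along than C1-C7 at the transition state holds: at the transition state, C6-C3 is further along than C1-C7.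

How high is the climb? A word on the bookkeeping: barriers are counted from the separated molecules; unless something else is named they are given in free energy (low modes after Grimme, 1 atm), in the gas phase, at ωB97X-D/def2-TZVP//B3LYP-D3(BJ)/def2-SVP. The calculation arrives at a barrier in free energy (low modes after Grimme, 1 atm) above the separated molecules at ωB97X-D/def2-TZVP//B3LYP-D3(BJ)/def2-SVP in the gas phase that comes to 38.7 kcal/mol. The step ends with a reaction energy of 7.7 kcal/mol in free energy (low modes after Grimme, 1 atm) between the separate, relaxed molecules of the two sides at ωB97X-D/def2-TZVP//B3LYP-D3(BJ)/def2-SVP in the gas phase. As to the height, the blind forecast of 30.0 kcal/mol for the barrier in free energy (low modes after Grimme, 1 atm) above the separated molecules at ωB97X-D/def2-TZVP//B3LYP-D3(BJ)/def2-SVP in the gas phase was 8.7 kcal/mol too low.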